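How much does the barrier of this step depend on the level of theory I pick?

Start with the bonds in `FC(F)(F)[N+:8]([BH3-:4])=[CH2:7]>>FC(F)(F)[N:8]([BH2:4])[CH3:7]`: H4-C7 forms and B4-H4 breaks. The step drawn here, read from left to right, is a hydride shift from boron to carbon in the Lewis adduct of a borane and an imine. The step starts from the Lewis adduct of the borane and the imine, and the B-N bond stays; this calculation treats that adduct alone, in the gas phase.

Now read the two sides atom by atom. On the left, N8 carries a trifluoromethyl group, a single bond to B4 and a double bond to C7, with a formal plus charge on N8 and a formal minus charge on B4. B4 holds three hydrogens, H4 among them, and C7 is a methylene end. On the right, B4 holds two hydrogens, C7 has become a methyl group, and no atom bears a formal charge. H4 has gone from B4 to C7, and C7-N8 drops to a single bond. B4 and C7 are bonded to N8 on both sides.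

The saddle point and the minima on both sides were optimised at B3LYP-D3(BJ)/def2-SVP. Every other level is a single point on those geometries. That leaves three questions for you. How far does each other level shift the barrier from the value at the geometry's own level? What do the barriers themselves come to? And what energy separates the two sides of the step?

Unless something else is named, an energy here is an electronic energy at B3LYP-D3(BJ)/def2-SVP in the gas phase, and a barrier is counted from the reactant at its lowest located minimum.

Take the levels one functional after another, and within a functional one basis set after another. For a new basis set alone, going from B3LYP-D3(BJ)/def2-SVP to B3LYP-D3(BJ)/6-31G(d)//B3LYP-D3(BJ)/def2-SVP, in electronic energy in the gas phase, moves the barrier, counted from the reactant at its lowest located minimum, by 0.2 kcal/mol, which counts as about the same. Keep that basis set and change the functional, and going from B3LYP-D3(BJ)/def2-SVP to M06-2X/6-31G(d)//B3LYP-D3(BJ)/def2-SVP, in electronic energy in the gas phase, moves the barrier, counted from the reactant at its lowest located minimum, by 0.7 kcal/mol, which counts as about the same. Stay with that functional on a new basis set, and going from B3LYP-D3(BJ)/def2-SVP to M06-2X/def2-TZVP//B3LYP-D3(BJ)/def2-SVP, in electronic energy in the gas phase, moves the barrier, counted from the reactant at its lowest located minimum, by 0.1 kcal/mol, which counts as about the same. A third functional comes next, and going from B3LYP-D3(BJ)/def2-SVP to PBE0-D3(BJ)/def2-TZVP//B3LYP-D3(BJ)/def2-SVP, in electronic energy in the gas phase, lowers the barrier, counted from the reactant at its lowest located minimum, by 1.2 kcal/mol.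

Now the barriers themselves, in that order of levels, with the geometry's own level at the head and one extra level at the end.

On the geometries optimised at B3LYP-D3(BJ)/def2-SVP, the saddle point's and those of the minima on both sides, the barrier in electronic energy above the reactant at its lowest located minimum in the gas phase comes to 21.5 kcal/mol at B3LYP-D3(BJ)/def2-SVP, 21.7 kcal/mol at B3LYP-D3(BJ)/6-31G(d), 22.2 kcal/mol at M06-2X/6-31G(d), 21.4 kcal/mol at M06-2X/def2-TZVP, 20.3 kcal/mol at PBE0-D3(BJ)/def2-TZVP and 20.5 kcal/mol at ωB97X-D/6-311+G(d,p).

Now the other end of the path: what energy separates the reactant and the product? Keeping the same order of levels, the calculation opens with a -41.1 kcal/mol reaction energy in electronic energy between the separate, relaxed molecules of the two sides at B3LYP-D3(BJ)/def2-SVP in the gas phase. Next stands a -40.4 kcal/mol reaction energy in electronic energy between the separate, relaxed molecules of the two sides at B3LYP-D3(BJ)/6-31G(d)//B3LYP-D3(BJ)/def2-SVP in the gas phase, and then comes a -42.8 kcal/mol reaction energy in electronic energy between the separate, relaxed molecules of the two sides at M06-2X/6-31G(d)//B3LYP-D3(BJ)/def2-SVP in the gas phase. The fourth place holds a -42.9 kcal/mol reaction energy in electronic energy between the separate, relaxed molecules of the two sides at M06-2X/def2-TZVP//B3LYP-D3(BJ)/def2-SVP in the gas phase, and the fifth holds a -41.0 kcal/mol reaction energy in electronic energy between the separate, relaxed molecules of the two sides at PBE0-D3(BJ)/def2-TZVP//B3LYP-D3(BJ)/def2-SVP in the gas phase. The row closes with a -43.9 kcal/mol reaction energy in electronic energy between the separate, relaxed molecules of the two sides at ωB97X-D/6-311+G(d,p)//B3LYP-D3(BJ)/def2-SVP in the gas phase.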